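Let us put the step on the board and read the groups around the reacting atoms: `C[Si](C)(C)O[C:5]1=[CH:9][C@H:7](C)[O:6][C:1](=O)[CH2:4]1>>C[Si](C)(C)O[C:5](/[CH:9]=[CH:7]/C)=[CH2:4].O=[C:1]=[O:6]`. The reactant is a six-membered ring with one oxygen in it. C7 carries a methyl group and is bonded to the ring oxygen O6. C1 is the carbonyl carbon, bonded to O6 on one side and to C4 on the other. C4 is a methylene group, and its other neighbour is C5. C5 carries the trimethylsilyloxy group and is doubly bonded to C9, which in turn is bonded to C7.

Two bonds break, C4-C1 and C7-O6. C1 departs with its two oxygens as carbon dioxide. C4-C5 rises to a double bond, C9-C7 rises to a double bond, O6-C1 rises to a double bond, and C5-C9 drops to a single bond. The step drawn here, read from left to right, is a retro-hetero-Diels-Alder loss of carbon dioxide from a 3,6-dihydro-2-pyranone to a diene.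

Now we have questions for the board. How high is the saddle point of this step? What happens to that height as we change the kind of energy we quote? And from which minimum do we count?

Unless something else is named, barriers are counted from the reactant at its lowest located minimum and given in electronic energy, in the gas phase, at ωB97M-V/def2-TZVP//B3LYP-D3(BJ)/def2-SVP. The step carries a 30.4 kcal/mol barrier at ωB97M-V/def2-TZVP//B3LYP-D3(BJ)/def2-SVP in the gas phase, in electronic energy, above the reactant at its lowest located minimum.

Let us walk through the kinds of energy, one at a time. Zero-point energy comes in with a 28.7 kcal/mol barrier at ωB97M-V/def2-TZVP//B3LYP-D3(BJ)/def2-SVP in the gas phase, in electronic energy with zero-point energy, above the reactant at its lowest located minimum. Enthalpy comes next, with a 28.6 kcal/mol barrier at ωB97M-V/def2-TZVP//B3LYP-D3(BJ)/def2-SVP in the gas phase, in enthalpy, above the reactant at its lowest located minimum.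

The free energy of activation is the gap in Gibbs energy between the transition state and the reactant, the quantity that enters the rate constant in transition state theory. In the harmonic treatment we write down a 30.3 kcal/mol barrier at ωB97M-V/def2-TZVP//B3LYP-D3(BJ)/def2-SVP in the gas phase, in free energy (harmonic, 1 atm), above the reactant at its lowest located minimum. On the geometry level, at B3LYP-D3(BJ)/def2-SVP in the gas phase, free energy (harmonic, 1 atm) in place of electronic energy moves the barrier, counted from the reactant at its lowest located minimum, by 0.1 kcal/mol: the two values count as about the same. With the low modes after Grimme, the board gets a 29.2 kcal/mol barrier at ωB97M-V/def2-TZVP//B3LYP-D3(BJ)/def2-SVP in the gas phase, in free energy (low modes after Grimme, 1 atm), above the reactant at its lowest located minimum.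

The standard state is the last thing we change. The harmonic treatment then gives a 30.3 kcal/mol barrier at ωB97M-V/def2-TZVP//B3LYP-D3(BJ)/def2-SVP in the gas phase, in free energy (harmonic, 1 M), above the reactant at its lowest located minimum. With the low modes after Grimme, we arrive at a 29.2 kcal/mol barrier at ωB97M-V/def2-TZVP//B3LYP-D3(BJ)/def2-SVP in the gas phase, in free energy (low modes after Grimme, 1 M), above the reactant at its lowest located minimum.

What about the starting point? Up to here every count began at the reactant's lowest minimum. The path itself begins at a minimum of its own, and from there the step carries a 29.9 kcal/mol barrier at ωB97M-V/def2-TZVP//B3LYP-D3(BJ)/def2-SVP in the gas phase, in electronic energy, above the minimum at the reactant end of the path.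

Where does the step lead? The step shows a 0.6 kcal/mol reaction energy at ωB97M-V/def2-TZVP//B3LYP-D3(BJ)/def2-SVP in the gas phase, in electronic energy, between the minima at the two ends of the path. The calculation finds a -1.2 kcal/mol reaction energy at B3LYP-D3(BJ)/def2-SVP in the gas phase, in electronic energy, between the minima at the two ends of the path.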